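`C/[C:3](=[CH:4]/[C:6](c1ccoc1)=[O:8])[O:7][CH:5]=O`

What sits on the reacting atoms? C3 carries a methyl group, stands in a double bond to C4 and holds O7. O7 bears the formyl group, whose carbon is C5. C4 carries one hydrogen and links C3 to C6. C6 carries a furan ring and the ketone oxygen O8. So five labelled atoms run in a row from O7 through C3, C4 and C6 to O8, with the formyl group hanging on the O7 end.

The step as drawn is `C/[C:3](=[CH:4]/[C:6](c1ccoc1)=[O:8])[O:7][CH:5]=O>>C[C:3](/[CH:4]=[C:6](/c1ccoc1)[O:8][CH:5]=O)=[O:7]`.

As drawn, from left to right, this step is a 1,5-shift of an acyl group between the two oxygens of an enol ester of a 1,3-dicarbonyl compound.

Which bonds must change? On the right-hand side the formyl group sits on O8, and C3 holds the methyl group and O7 as a ketone. So O8-C5 forms and O7-C5 breaks. Along the chain, C6-C4 rises to a double bond and C3-O7 rises to a double bond. O8-C6 drops to a single bond and C4-C3 drops to a single bond. The furan ring, the methyl group and the hydrogen and doubly bonded oxygen on C5 are on neither list.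

What could be foreseen from these structures alone? The forecaster pictured one smooth passage over a single saddle. In that passage C5 would be drawn toward O8, and the chain would relay electron density from O8 toward O7, though the forecaster had this direction backwards: along the chain the relay runs from O7 toward O8. The forecaster reasoned that C5 would be an electrophilic carbon and would accept a lone pair of O8 early. O8-C5 should therefore change before O7-C5, and the cleavage of O7-C5 would wait until the chain had polarized.

The forecaster thought that the conjugation of the furan ring with the ketone at C6 would be worth more than the pairing in the product. A mildly uphill step should come from this, and the transition state should lie near the middle of the path. The forecaster argued that the formyl group would be the smallest acyl group possible and that the conjugated relay would keep charge separation in bounds. The barrier should also carry a slight addition for the uphill bias.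

Now the path itself, from the reactant end onward. Energies are given in electronic energy at B3LYP-D3(BJ)/def2-SVP in the gas phase, unless something else is named, and a barrier is counted from the minimum at the reactant end of the path. The bond orders are of Wiberg's kind, in the IAO basis. The atoms to watch are O8, O7 and C5. At 1% of the stretch of the path in which the bonds change the electronic energy at B3LYP-D3(BJ)/def2-SVP in the gas phase is 1.4 kcal/mol above the minimum at the reactant end of the path, with O8-C5 at 2.35 Å (bond order 0.07), O7-C5 at 1.39 Å (0.95).

Where on that stretch does the transition state lie? The transition state lies at 52% of the stretch of the path in which the bonds change. The blind forecast that the transition state would be central holds: judged by how far the bond changes have come, the transition state is central.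

Do the two bonds at C5 change together or one after the other? At the transition state, O8-C5 and O7-C5 are about equally far along. O8-C5 is half changed at 51% of the stretch of the path in which the bonds change, and O7-C5 is half changed at 54% of that stretch. On the sequence of the two bonds, the blind forecast that O8-C5 would change before O7-C5 along the path stays open: the calculation does not settle it. As for the shape of the path, the forecast that the path would run in one stage holds: the path runs in one stage.

The structure at the saddle point comes next, with both bonds to C5 in view. At 52% of the stretch of the path in which the bonds change the electronic energy at B3LYP-D3(BJ)/def2-SVP in the gas phase is 10.1 kcal/mol above the minimum at the reactant end of the path, with O8-C5 at 1.67 Å (bond order 0.54), O7-C5 at 1.68 Å (0.54). At 52% of that stretch the path is not yet at its end: the energy there lies 10.4 kcal/mol above the minimum at the product end of the path. The calculation gives a -0.3 kcal/mol reaction energy in electronic energy between the minima at the two ends of the path at B3LYP-D3(BJ)/def2-SVP in the gas phase.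

How high is the barrier? The climb comes out as a 10.1 kcal/mol barrier in electronic energy above the minimum at the reactant end of the path at B3LYP-D3(BJ)/def2-SVP in the gas phase. Beside it stands an 11.4 kcal/mol barrier in electronic energy above the minimum at the reactant end of the path at ωB97M-V/def2-TZVP//B3LYP-D3(BJ)/def2-SVP in the gas phase. The blind forecast of 26.0 kcal/mol for the barrier in electronic energy above the minimum at the reactant end of the path at B3LYP-D3(BJ)/def2-SVP in the gas phase lies 15.9 kcal/mol over the calculated value.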